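What happens when this cyanofuran meets this thioketone, and what does the barrier of the step tell me about a next one?

Let's begin with the groups on and around the reacting atoms in the drawing: `N#C[c:5]1[cH:7][cH:9]o[cH:3]1.C[C:4](c1ncco1)=[S:1]>>C[C@@:4]1(c2ncco2)[C@@H:3]2O[C@@H:9]([CH:7]=[C:5]2C#N)[S:1]1`. As drawn, from left to right, this step is a hetero-Diels-Alder reaction of a diene with a thiocarbonyl compound. The diene is the furan ring of `N#C[c:5]1[cH:7][cH:9]o[cH:3]1`: its four carbons run C3, C5, C7, C9, and the ring oxygen links the two ends, C3 and C9. Each end carries one hydrogen. The cyano group stands on C5, next to C3; C7, the neighbour of C9, carries a hydrogen. The thiocarbonyl compound is `C[C:4](=[S:1])c1ncco1`. Its carbon, C4, is double-bonded to the sulfur S1 and carries a methyl group and an oxazole ring, attached through the ring carbon that lies between the nitrogen and the oxygen of the oxazole.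

Now the bonds. Two bonds form: C3-C4 joins the furan end beside the cyano group to the thiocarbonyl carbon, and C9-S1 joins the other end to the sulfur. C4-S1 drops to a single bond. In the diene, C3-C5 and C7-C9 each drop to a single bond, and C5-C7 rises to a double bond. The product is a bridged bicycle in which the ring oxygen spans C3 and C9, and a new ring holds S1 and C4. C3 and C9 are now saturated carbons, C4 has four neighbours of which none is hydrogen, and S1 is a sulfide sulfur between C4 and C9.

On geometries from B3LYP-D3(BJ)/def2-SVP throughout: electronic energies in the gas phase, with barriers from the separated molecules. This step's barrier reads 9.6 kcal/mol at B3LYP-D3(BJ)/def2-SVP and 12.0 kcal/mol at ωB97M-V/def2-TZVP, a move by +2.4 kcal/mol. In its class 148 steps are computed alike, median move +6.1 kcal/mol; eight of ten moves range from +3.9 kcal/mol to +7.2 kcal/mol: this step lies under the lower end of that span. What carries over to a next step computed alike is the barrier at B3LYP-D3(BJ)/def2-SVP plus the class's median, with an allowance of 2.2 kcal/mol, as an estimate of the barrier at ωB97M-V/def2-TZVP: in the class itself that held for eight of ten or more of the steps. By themselves this step's two barriers differ by 2.4 kcal/mol; adding the median gives 15.7 kcal/mol and leaves 3.7 kcal/mol: outside the allowance; on this step the median added makes the miss larger, not smaller. None of the 148 steps counted is this step.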